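A: Start with `C[C@@H:6]1[CH:8]=[C:1](C(F)(F)F)[CH2:3][C:7]1=[O:2]`, a five-membered ring. Going round it, the atoms are C6, C8, C1, C3 and C7. C7 is the carbonyl carbon, doubly bonded to O2, and its two ring neighbours are C6 and C3. C6 is a stereocentre carrying a methyl group and one hydrogen. C3 is a methylene carbon. The trifluoromethyl group sits on C1, and C1 shares the ring double bond with C8, which carries one hydrogen.

B: What leaves, and what stays behind?

A: C7 leaves with its oxygen as carbon monoxide. C6-C7 breaks and C3-C7 breaks. C6-C8 rises to a double bond, and so does C1-C3, while C8-C1 drops to a single bond. C7-O2 rises to a triple bond. Written out with its labels, the E-alkene path is `C[C@@H:6]1[CH:8]=[C:1](C(F)(F)F)[CH2:3][C:7]1=[O:2]>>C/[CH:6]=[CH:8]/[C:1](C(F)(F)F)=[CH2:3].[C-:7]#[O+:2]`.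

B: Then where is the fork, if the Z-alkene path has the same list of bonds?

A: In the alkene geometry alone. The E-alkene path ends in the diene `[CH2:3]=[C:1](/[CH:8]=[CH:6]/C)C(F)(F)F`, and the Z-alkene path ends in the diene `[CH2:3]=[C:1](/[CH:8]=[CH:6]\C)C(F)(F)F`, each beside `[C-]#[O+]`. What differs is the arrangement of the methyl group and C1 across C6-C8 in the product.

B: What would one guess from the structures alone?

A: The forecaster reasoned that the two ends of the opening ring, C6 and C3, would rotate in a disrotatory sense. It reasoned that the only difference between the paths would be the way the methyl on C6 turned. The forecaster thought that the hydrogens on C3 would contribute nothing to that choice. The trifluoromethyl group on C1 was thought to be too remote from the methyl to discriminate.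

B: And the methyl itself?

A: For the E-alkene the methyl should turn outward into open space. For the Z-alkene it should turn inward, toward a hydrogen on C3 and the departing carbon monoxide. The forecaster reasoned that this inward turn would raise the barrier of the Z-alkene path. The forecaster expected that the E-alkene path would have the lower barrier. The forecaster judged the size of the gap from two things: the diene would be only partly formed at the transition state, and the partners of the methyl would be hydrogens.

B: And the barriers?

A: Energies are given in electronic energy at ωB97M-V/def2-TZVP//B3LYP-D3(BJ)/def2-SVP in the gas phase, unless something else is named, and a barrier is counted from the reactant at its lowest located minimum. The blind forecast that the E-alkene path would have the lower barrier holds: the barrier in electronic energy above the reactant at its lowest located minimum at ωB97M-V/def2-TZVP//B3LYP-D3(BJ)/def2-SVP in the gas phase on the E-alkene path, 54.0 kcal/mol, is lower than that on the Z-alkene path, 59.4 kcal/mol.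

B: The size of the gap?

A: The blind forecast of 3.0 kcal/mol for the gap by which the E-alkene path would lie below the other, both barriers taken in electronic energy above the reactant at its lowest located minimum at ωB97M-V/def2-TZVP//B3LYP-D3(BJ)/def2-SVP in the gas phase, came out 2.4 kcal/mol too small.

B: Set the two paths side by side for me, then.

A: In the calculation, the barrier in electronic energy above the reactant at its lowest located minimum at ωB97M-V/def2-TZVP//B3LYP-D3(BJ)/def2-SVP in the gas phase of the Z-alkene path lies 5.4 kcal/mol above that of the E-alkene path. The E-alkene path is favoured over the Z-alkene path, of the paths computed.

B: How far have the two breaking bonds come at each transition state?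

A: By bond order is meant the Wiberg bond order in the IAO basis, at B3LYP-D3(BJ)/def2-SVP. The two paths are about the same in the mean share of their change in bond order that the two breaking bonds have made, the share of its change in bond order that C6-C7 has made, the share of its change in bond order that C3-C7 has made and the synchronicity, all at the transition state.

B: And at the Z-alkene transition state, how do C3-C7 and C6-C7 stand to each other?

A: C3-C7 and C6-C7 are about equally far along at the Z-alkene transition state.

B: What about the separated products on each path?

A: The reaction energy in electronic energy between the separate, relaxed molecules of the two sides at ωB97M-V/def2-TZVP//B3LYP-D3(BJ)/def2-SVP in the gas phase on the Z-alkene path, 26.4 kcal/mol, is higher than that on the E-alkene path, 24.2 kcal/mol.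

B: And the two barriers at the level used for the geometries?

A: The barrier in electronic energy above the reactant at its lowest located minimum at B3LYP-D3(BJ)/def2-SVP in the gas phase on the E-alkene path, 51.5 kcal/mol, is lower than that on the Z-alkene path, 56.6 kcal/mol.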